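`C[C:8]#[N+:7][CH-:4]/[CH:10]=[C:6](/c1cccc(C(F)(F)F)c1)[CH3:9]`

At the transition state of this hydrogen shift, is H9 still held by C9, or has C8 already taken it over?

The reaction as drawn is `C[C:8]#[N+:7][CH-:4]/[CH:10]=[C:6](/c1cccc(C(F)(F)F)c1)[CH3:9]>>C/[CH:8]=[N:7]/[CH:4]=[CH:10]\[C:6](c1cccc(C(F)(F)F)c1)=[CH2:9]`.

As drawn, from left to right, this step is a [1,6] shift of hydrogen from a methyl group, cis to the dipole on the far carbon of the vinyl group, to the nitrile carbon of a C-vinyl nitrile ylide, giving a 2-azatriene.

Start with the reactant. C8 carries a methyl group and is triple-bonded to N7, which bears the formal positive charge. N7 is joined to C4, which bears the formal negative charge. C4 is joined to C10, and C10 is double-bonded to C6. C6 carries an aryl ring, with a trifluoromethyl group at its meta position, and the methyl carbon C9, which holds H9.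

What has to change? H9-C8 forms and H9-C9 breaks. C9-C6 rises to a double bond, C10-C4 rises to a double bond, C6-C10 drops to a single bond, and N7-C8 drops to a double bond. The drawing settles nothing about where the hydrogen stands on its way, so the lengths have to be known.

The reactant has H9-C9 at 1.10 Å at the reactant end of the path, and the product has H9-C8 at 1.11 Å at the product end of the path. Between these two ends, H9-C8 at the transition state, 1.44 Å, is longer than H9-C9, 1.29 Å.

Lengths of two different bonds still leave open how far each has come, and that calls for bond orders. The charges are IAO charges and the bond orders are of Wiberg's kind, in the IAO basis, at B3LYP-D3(BJ)/def2-SVP. The optimised structure has an H9-C9 bond order of 0.55 at the transition state and an H9-C8 bond order of 0.38. H9-C8 has made 41% of its change in bond order, and H9-C9 has made 43% of its change in bond order. H9-C9 and H9-C8 are about equally far along at the transition state.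

Does the hydrogen carry charge across with it? It starts out with a charge of 0.13 e on H9 at the reactant end of the path, and the calculation has a charge of 0.13 e on H9 at the transition state.

Where does this place the saddle point between reactant and product? This is a central transition state, and along the path the bonds change in one stage.

The energy is still open. The setting, unless another is named: electronic energy, ωB97M-V/def2-TZVP//B3LYP-D3(BJ)/def2-SVP, the gas phase, with a barrier measured from the minimum at the reactant end of the path. How high is the climb? The calculation gives a barrier of 11.9 kcal/mol in electronic energy above the minimum at the reactant end of the path at ωB97M-V/def2-TZVP//B3LYP-D3(BJ)/def2-SVP in the gas phase. And where does the step end? The path arrives at a reaction energy of -24.4 kcal/mol in electronic energy between the minima at the two ends of the path at ωB97M-V/def2-TZVP//B3LYP-D3(BJ)/def2-SVP in the gas phase.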